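`COc1ccccc1[C:2]1=[CH:3][CH:7]=[CH:6][C@@:8]1(C)[CH:1]=O`

The molecule is built on a five-membered carbon ring with two double bonds. C8 is the one saturated ring carbon, and it carries a methyl group and a formyl group, whose carbon is C1. Next to it in the ring sits C2, which carries a methoxyphenyl group with the methoxy group ortho to the ring. C3, C7 and C6 each carry one hydrogen. The reaction as drawn is `COc1ccccc1[C:2]1=[CH:3][CH:7]=[CH:6][C@@:8]1(C)[CH:1]=O>>COc1ccccc1[C@:2]1([CH:1]=O)[CH:3]=[CH:7][CH:6]=[C:8]1C`.

The step drawn here, read from left to right, is a [1,5]-sigmatropic shift of an acyl group around a cyclopentadiene ring.

Reading the drawing, C1-C2 forms and C1-C8 breaks. C2-C3 and C7-C6 each drop to a single bond, while C3-C7 and C8-C6 each rise to a double bond. On the right-hand side C2 is the saturated ring carbon, with the aryl and formyl groups on it, and C8 keeps its methyl group.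

The forecaster reasoned that a formyl group would be an unusually mobile migrating group. It expected the carbonyl carbon to bridge C8 and C2 and to keep good bonding to both. It also expected the methoxyphenyl group on C2 to spread the charge in that bridged arrangement. The methyl group on C8 should do little. The forecaster judged that all this should ease the climb. The forecaster reasoned that C1-C2 should shorten and C1-C8 should lengthen in step. The transition state would lie roughly midway between the two minima. The path should run as one continuous stage with no plateau.

For what follows, energies are given in electronic energy at B3LYP-D3(BJ)/def2-SVP in the gas phase, unless something else is named, and a barrier is counted from the minimum at the reactant end of the path. For the bonds, by bond order is meant the Wiberg bond order in the IAO basis.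

The two bonds to watch are those at C1, to C2 and to C8: 25% into the stretch of the path in which the bonds change, the electronic energy at B3LYP-D3(BJ)/def2-SVP in the gas phase stands at 8.8 kcal/mol above the minimum at the reactant end of the path; C1-C2 is 2.18 Å long (bond order 0.12), C1-C8 is 1.60 Å long (0.82).

Where does the transition state lie? The transition state lies at 55% of the stretch of the path in which the bonds change. The blind forecast that the transition state would be central holds: judged by how far the bond changes have come, the transition state is central.

How high is the climb to that point? The calculation gives a 17.7 kcal/mol barrier in electronic energy above the minimum at the reactant end of the path at B3LYP-D3(BJ)/def2-SVP in the gas phase. Beside it stands a 16.8 kcal/mol barrier in electronic energy above the minimum at the reactant end of the path at ωB97M-V/def2-TZVP//B3LYP-D3(BJ)/def2-SVP in the gas phase. On the height of the climb, the blind forecast of 23.0 kcal/mol for the barrier in electronic energy above the minimum at the reactant end of the path at B3LYP-D3(BJ)/def2-SVP in the gas phase was 5.3 kcal/mol too high.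

As for the sequence of the two bonds, the blind forecast that the two bonds would change together along the path is left without a verdict here. The forecast that the path would run in one stage holds: along the path the bonds change in one stage.

Back to C1, C2 and C8: 99% into the stretch of the path in which the bonds change, the electronic energy at B3LYP-D3(BJ)/def2-SVP in the gas phase stands at 7.8 kcal/mol above the minimum at the reactant end of the path; C1-C2 is 1.59 Å long (bond order 0.84), C1-C8 is 2.24 Å long (0.09).

The calculation finds a 6.3 kcal/mol reaction energy in electronic energy between the minima at the two ends of the path at B3LYP-D3(BJ)/def2-SVP in the gas phase.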